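In `[N-:9]=[N+:7]=[O:2].C[C:1](C)=[CH:8]C=O>>C[C:1]1(C)[O:2][N:7]=[N:9][C@H:8]1C=O`, the alkene carbon C1 carries two methyl groups, and its partner C8 carries one hydrogen and an aldehyde group. The step drawn here, read from left to right, is a 1,3-dipolar cycloaddition of nitrous oxide to an alkene. Nitrous oxide is drawn as an open chain of three atoms: a terminal oxygen O2, a central nitrogen N7 with the positive formal charge, and a terminal nitrogen N9 with the negative formal charge. The alkene is itself an aldehyde, with the C1-C8 double bond directly attached to the carbonyl group. The product is an aldehyde too, drawn without formal charges, and holds a five-membered ring of C1, O2, N7, N9 and C8. Two bonds are new on the product side: O2-C1 at the oxygen end of the chain and N9-C8 at its nitrogen end. C1-C8 drops to a single bond, and O2-N7 drops to a single bond. No bond breaks as drawn. In the product, C8 is a stereocentre with four different substituents, drawn as one configuration. The energies are electronic, in the gas phase; the two levels differ in how the energy is computed, not in the structures: the geometries are those of B3LYP-D3(BJ)/def2-SVP; a reaction energy is the difference between the separate, relaxed molecules of the two sides. From M06-2X/def2-TZVP to ωB97M-V/def2-TZVP this step's reaction energy goes from -6.5 kcal/mol to -8.9 kcal/mol; the shift is -2.4 kcal/mol. Over 152 counted steps of this class, the same change of level shifts the reaction energy by -2.5 kcal/mol in the median, by -3.0 kcal/mol to -1.8 kcal/mol in eight of ten; among those counted, this step lies inside that span. Given a further step of the class, the class's rule gives that step's reaction energy at ωB97M-V/def2-TZVP as the one at M06-2X/def2-TZVP less 2.5 kcal/mol; 0.7 kcal/mol is the margin, as far as that span reaches from the median; it is the shift's spread that the margin measures: how near either level comes to the true value is another matter. On this step: -6.5 kcal/mol less 2.5 kcal/mol gives -9.0 kcal/mol, where ωB97M-V/def2-TZVP gives -8.9 kcal/mol; the difference, 0.1 kcal/mol, is inside the margin.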